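We begin with the rings: a five-membered ring holding two carbonyls and two nitrogens, one of them methylated, shares a single carbon with a five-membered carbocycle, and that carbocycle is fused to the benzene half of a quinoline. Here is the whole structure: `O=C1[C@@]2(N(C(=O)N1)C)Cc1c(cc3ncc([CH2:3][N:7]([CH2:2]c4ccccc4)[C:5](=[O:1])[C:6](C)(C)[CH3:4])cc3c1)C2`. On the pyridine ring of the quinoline sits the methylene C3, bonded to the amide nitrogen N7. N7 also holds C2, the methylene of a benzyl group, and the carbonyl carbon C5, which bears O1 and a tert-butyl group joined through C6. The moving part is C5-N7. The step is a rotation around the bond from carbon to nitrogen in a tertiary amide. We mark O1 on the board and watch which arm of N7 sits beside it. Behind both geometries and energies stands the neural network potential OrbMol v2.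

A forecaster saw the structures, the kind of step and a remark on the starting form, and no number. The forecaster read the turn as a swap of two near-equivalent benzylic arms between the oxygen side and the tert-butyl side, with the spiro portion lying far from the amide. The heteroaromatic arm was a little more polar, which left only dispersion contacts and dipole alignment to separate the two ends, and the forecaster settled on a faintly uphill step. The barrier, the forecaster reasoned, belonged to the tert-butyl group on C5, which pressed against one methylene in the planar amide and strained the starting form. Twisting relieved much of that clash while the saddle lost its resonance, and the forecaster therefore began from an ordinary unhindered amide in the gas phase and subtracted the ground-state strain. At the saddle the nitrogen was taken to pyramidalise, and the bond to lose its partial double character and stretch.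

Now we turn to the calculation. OrbMol v2 approximates ωB97M-V with def2-TZVPD. We follow the amide from its starting form across the turn. The zero is the starting form, in gas-phase electronic energy, if nothing else is said. We find a climb of 15.1 kcal/mol in electronic energy to the saddle point, alongside a free energy barrier of 14.6 kcal/mol at 298 K and one atmosphere (Grimme's treatment of low modes). The path began from one initial conformer. The reverse direction takes a barrier of 10.7 kcal/mol in electronic energy for the way back. The step ends 4.4 kcal/mol above its start in electronic energy. In free energy at 298 K, end minus start is 4.8 kcal/mol.

Next we put the atoms on the board. The side of O1 is held by C3 before the turn and by C2 after the turn. At the transition state the torsion O1-C5-N7-C3 comes to 74°; it is about 5° before the turn and about 170° after the turn. At the saddle point the torsion angle O1-C5-N7-C2 comes to -75°; it is about 180° before the turn and about -5° after the turn. At the saddle point C3 and C2 straddle the carbonyl plane and lean toward O1. C5-N7 passes from 1.37 Å through 1.44 Å at the transition state to 1.37 Å. The sum of the three bond angles at N7 is 360° before the turn, about 355° at the transition state and 360° after the turn. C5-O1 stands at 1.20 Å in the transition state, against 1.22 Å before the turn and 1.22 Å after the turn. C5-C6 reads 1.53 Å in the transition structure, against 1.54 Å before the turn and 1.55 Å after the turn. The group joined through C5-C6 turns as well: the torsion angle N7-C5-C6-C4 is about 65° before the turn, -60° at the saddle point and about -125° after the turn. Only one of the two ways over the top was computed.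

Finally we hold the forecast up against these figures. On the barrier in electronic energy the forecaster named 12.5 kcal/mol, which is 2.6 kcal/mol too low. On the end minus the start in electronic energy the forecaster offered 0.2 kcal/mol, which is 4.2 kcal/mol too low. For the axis at the saddle point the guess was 1.45 Å, 0.01 Å too long.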